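The question is which bonds change in `COc1ccccc1[C:5]1=[C:8](C(F)(F)F)[CH2:7][C:2](=[O:3])[CH2:9]1>>COc1ccccc1[C:5]([C:8](C(F)(F)F)=[CH2:7])=[CH2:9].[C-:2]#[O+:3]` and how high the barrier of this step is. C7-C2 breaks and C9-C2 breaks, and no new bond forms between atoms that start apart. C7-C8 rises to a double bond, C5-C9 rises to a double bond, C8-C5 drops to a single bond and C2-O3 rises to a triple bond.

These changes can be read from the reactant as drawn. Its ring has five atoms: the carbonyl carbon C2, the methylene carbons C7 and C9, both bonded to C2, and the alkene carbons C8 and C5, with C7 bonded to C8 and C9 bonded to C5. C5 bears an aryl ring with a methoxy group ortho to the point of attachment, and C8 bears the trifluoromethyl group. O3 is bonded to C2 alone.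

Cutting the two ring bonds at C2 removes C2 and O3 as one unit, the carbon monoxide `[C-:2]#[O+:3]`, drawn with a formal negative charge on C2 and a formal positive charge on O3. What remains is an open chain of four carbons, running C9, C5, C8, C7. C7 and C9 each part from C2, so each needs a new partner within the chain, and each finds it in a second bond to its neighbour, C8 and C5 respectively. C8 and C5 then have no valence to spare for a double bond between them. The product is the diene `[CH2:9]=[C:5]([C:8](=[CH2:7])C(F)(F)F)c1ccccc1OC`, with methylene ends at C7 and C9, the aryl ring on C5 and the trifluoromethyl group on C8. The arrow joins reactant and products in one step.

Each number in a solvent rests on single points at the gas-phase geometries, in electronic energy at B3LYP-D3(BJ)/def2-SVP, and is set against the gas phase; the barrier is counted from the minimum at the reactant end of the path; up to 0.5 kcal/mol counts as about the same. For this extrusion the calculation finds a barrier of 56.4 kcal/mol in the gas phase. C2 is the one atom that parts from two carbon neighbours in this step. For acetonitrile, the conductor-like model raises the barrier by 1.7 kcal/mol; SMD raises it by 3.9 kcal/mol. O3 stays bonded to C2 on both sides of the arrow. For toluene, the conductor-like model raises the barrier by 1.0 kcal/mol; SMD raises it by 3.4 kcal/mol. The aryl ring stays on C5 and the trifluoromethyl group stays on C8 on both sides of the arrow. Acetonitrile leaves the barrier 0.7 kcal/mol above where toluene leaves it, both in the conductor-like model. By charge is meant the IAO charge. The labelled atoms are the carbonyl atoms C2 and O3, the methylene carbons C7 and C9, and the alkene carbons C5 and C8, and the bonds that change at them are C7-C2 and C9-C2, which break, C7-C8 and C5-C9, which rise to double bonds, C8-C5, which drops to a single bond, and C2-O3, which rises to a triple bond. The labelled atoms bear 0.41 e less charge, whatever its sign, at the transition state than at the reactant end of the path. Of every 100 steps computed alike whose labelled atoms bear over 0.10 e less charge, signs aside, at the transition state, acetonitrile in the conductor-like model lowers the barrier in 31, leaves it about the same in 36 and raises it in 33: this step is one of the 33 with the higher barrier; in SMD acetonitrile raises this step's barrier.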